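`C[BH-:1](C)[N+:5](c1ccccc1F)=[CH2:6]`

How does H1 get from B1 over to C6 in this molecule, and what does the path look like on the way?

Let us begin with the bonds that have to be made and broken, H1-C6 and B1-H1, and with the step as drawn: `C[BH-:1](C)[N+:5](c1ccccc1F)=[CH2:6]>>C[B:1](C)[N:5](c1ccccc1F)[CH3:6]`.

Read the left side slowly. B1 carries two methyl groups and H1, it is bonded to N5, and it bears a formal negative charge. N5 bears the formal positive charge. It is also joined to a benzene ring, whose fluorine stands on the ring carbon next to the one bonded to N5, and it is drawn with a double bond to C6, a methylene end with two hydrogens of its own.

Now the right side. B1 keeps its two methyl groups and its bond to N5, H1 has gone from it, and neither B1 nor N5 carries a formal charge. C6 now holds the former H1 beside its other two hydrogens. It has become a methyl group on N5. C6-N5 drops to a single bond. The ring and its fluorine look the same on both sides.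

The step drawn here, read from left to right, is a hydride shift from boron to carbon in the Lewis adduct of a borane and an imine. The step starts from the Lewis adduct of the borane and the imine, and the B-N bond stays; the saddle point and the path are computed here for that adduct alone, in the gas phase.

Our task now is to follow H1 from B1 to C6 along the computed path, one point at a time, keeping an eye on the atoms named. Two conventions come with the numbers. The setting, unless another is named: electronic energy, B3LYP-D3(BJ)/def2-SVP, the gas phase, with a barrier measured from the minimum at the reactant end of the path. Charges are IAO charges and bond orders are Wiberg bond orders in the IAO basis.

For H1, watch its two partners, B1 and C6: at 4% of the stretch of the path in which the bonds change, the electronic energy at B3LYP-D3(BJ)/def2-SVP in the gas phase is 21.7 kcal/mol above the minimum at the reactant end of the path, with H1-C6 at 2.12 Å (bond order 0.04), B1-H1 at 1.24 Å (0.87).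

Where does the transition state lie? The transition state is reached at 22% of the stretch of the path in which the bonds change.

How high does the path stand there? The saddle point carries a barrier of 22.9 kcal/mol in electronic energy above the minimum at the reactant end of the path at B3LYP-D3(BJ)/def2-SVP in the gas phase. Beside it stands a barrier of 23.7 kcal/mol in electronic energy above the minimum at the reactant end of the path at ωB97M-V/def2-TZVP//B3LYP-D3(BJ)/def2-SVP in the gas phase.

How far have the two bonds come at that saddle point? Early or late is judged here by the bond orders: on average the two forming and breaking bonds have come 15% of their way at the transition state (early under 40%, late over 60%), which makes it early; the place on the way, in per cent of the stretch, is a second measure. The path has a single stage.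

Then take H1-C6 and B1-H1 once more: at 99% of the stretch of the path in which the bonds change, the electronic energy at B3LYP-D3(BJ)/def2-SVP in the gas phase is 10.9 kcal/mol below the minimum at the reactant end of the path, with H1-C6 at 1.12 Å (bond order 0.88), B1-H1 at 1.97 Å (0.05).

The point at 99% of that stretch is not the path's end: its energy stands 29.4 kcal/mol above the minimum at the product end of the path. For the step as a whole, the calculation has a reaction energy of -40.3 kcal/mol in electronic energy between the minima at the two ends of the path at B3LYP-D3(BJ)/def2-SVP in the gas phase.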